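Let us start with what is on the board. We have the diene `COC/[CH:4]=[CH:5]/[CH:1]=[CH2:9]` and the aldehyde `FC(F)C[CH:7]=[O:2]`. C4 carries the methoxymethyl group, and C9 is the bare methylene end, with C5 and C1 between them. On the aldehyde, C7 carries a hydrogen and the difluoroethyl group, and O2 is doubly bonded to C7 and has nothing else on it.

Two new bonds have to close a ring of six atoms, and we can pair the ends in two ways. On the meta paths C9-C7 forms and C4-O2 forms, as drawn in `COC/[CH:4]=[CH:5]/[CH:1]=[CH2:9].FC(F)C[CH:7]=[O:2]>>COC[C@H:4]1[CH:5]=[CH:1][CH2:9][C@H:7](CC(F)F)[O:2]1`. On the ortho paths C4-C7 forms and C9-O2 forms, as drawn in `COC/[CH:4]=[CH:5]/[CH:1]=[CH2:9].FC(F)C[CH:7]=[O:2]>>COC[C@H:4]1[CH:5]=[CH:1][CH2:9][O:2][C@H:7]1CC(F)F`. In every case C7-O2 drops to a single bond and C1-C5 rises to a double bond, while C4-C5 and C1-C9 drop to single bonds. Each pairing then comes under two names, exo and endo, and we carry four paths along. The exo meta path ends at `COC[C@H]1C=CC[C@H](CC(F)F)O1`, the endo ortho path at `COC[C@H]1C=CCO[C@H]1CC(F)F`, the exo ortho path at `COC[C@H]1C=CCO[C@@H]1CC(F)F` and the endo meta path at `COC[C@H]1C=CC[C@@H](CC(F)F)O1`.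

What might we look for from the drawings alone? The forecaster reasoned that the methoxymethyl group on C4 would make C9 the more nucleophilic end of the diene. It thought that C7 would be the more electrophilic end of the aldehyde. The forecaster expected that C9 to C7 would be the strongest early bonding. It argued that the ortho paths would join the substituted C4 to the substituted C7 and would pair the oxygen with C9. The forecaster reasoned that the difluoroethyl group would cost repulsion with the diene backbone in the endo orientation. It expected that exo would lie slightly below endo in each pair. The forecaster expected that the exo meta path would have the lowest barrier, with the endo meta path close behind, then the exo ortho path, and the endo ortho path highest.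

One convention first: unless something else is named, barriers are counted from the separated molecules and given in electronic energy, in the gas phase, at ωB97M-V/def2-TZVP//B3LYP-D3(BJ)/def2-SVP.

The blind forecast that the barriers would rise in the order the exo meta path, the endo meta path, the exo ortho path and the endo ortho path does not hold: in rising order of the barrier in electronic energy above the separated molecules at ωB97M-V/def2-TZVP//B3LYP-D3(BJ)/def2-SVP in the gas phase: the endo meta path, 21.3 kcal/mol; the endo ortho path, 22.7 kcal/mol, and the exo meta path, 22.9 kcal/mol, about the same; the exo ortho path, 26.0 kcal/mol.

Between the two endo paths, the endo meta path is favoured over the endo ortho path, of the paths computed, and the barrier in electronic energy above the separated molecules at ωB97M-V/def2-TZVP//B3LYP-D3(BJ)/def2-SVP in the gas phase of the endo ortho path lies 1.4 kcal/mol above that of the endo meta path. Across the four paths we come to a range of 4.7 kcal/mol between the lowest and the highest value of the barrier in electronic energy above the separated molecules at ωB97M-V/def2-TZVP//B3LYP-D3(BJ)/def2-SVP in the gas phase in the series.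

Now we walk each path up to its saddle point. We need one definition for that: by bond order is meant the Wiberg bond order in the IAO basis, by charge the IAO charge, at B3LYP-D3(BJ)/def2-SVP.

We take the meta pair. The optimised structure has C9-C7 at 2.03 Å and C4-O2 at 2.10 Å at the transition state of the endo meta path. At the transition state of the endo meta path, C4-O2 is less advanced than C9-C7. The transition state of the endo meta path is early. Beside it we find C9-C7 at 2.04 Å and C4-O2 at 2.10 Å at the transition state of the exo meta path. The transition state of the exo meta path is early.

On to the ortho pair, where the two ends of the carbonyl have swapped partners. Here we read C4-C7 at 2.05 Å and C9-O2 at 2.02 Å at the transition state of the endo ortho path. The transition state of the endo ortho path is central. Beside it we find C4-C7 at 2.10 Å and C9-O2 at 1.99 Å at the transition state of the exo ortho path. The transition state of the exo ortho path is central.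

What about the products? In rising order of the reaction energy in electronic energy between the separate, relaxed molecules of the two sides at ωB97M-V/def2-TZVP//B3LYP-D3(BJ)/def2-SVP in the gas phase: the exo meta path, -31.2 kcal/mol, and the endo meta path, -30.7 kcal/mol, about the same; the exo ortho path, -28.4 kcal/mol; the endo ortho path, -27.2 kcal/mol.

Does the reaction energy go along with the barrier here?

Among the four paths, in three of the four pairs that differ in both, the lower barrier in electronic energy above the separated molecules at ωB97M-V/def2-TZVP//B3LYP-D3(BJ)/def2-SVP in the gas phase goes with the lower reaction energy between the separate, relaxed molecules of the two sides, in the other one with the higher; in one further pair the barrier differs though the reaction energy does not.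

Now the charges at the transition state. At the diene ends we see C9 with a charge of -0.30 e at the transition state of the endo meta path and C4 with a charge of 0.01 e. Across on the ortho side we see C4 with a charge of -0.14 e at the transition state of the endo ortho path and C9 with a charge of -0.13 e. Then the carbonyl oxygen: in rising order of the charge on O2 at the transition state: the endo meta path, -0.49 e, and the exo meta path, -0.48 e, about the same; the endo ortho path, -0.45 e, and the exo ortho path, -0.45 e, about the same.

Does the charge on O2 at the transition state go along with the barrier here?

Among the four paths, in every pair that differs in both, the lower barrier in electronic energy above the separated molecules at ωB97M-V/def2-TZVP//B3LYP-D3(BJ)/def2-SVP in the gas phase goes with the more negative charge on O2 at the transition state; in two further pairs the barrier differs though that charge does not.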